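Look at the ring before anything else. The reactant `[H]/N=[C:3]1\C[NH:4][C:6](O)=[C:1]1C` is a five-membered ring. C3 carries an exocyclic imine group, and on its other side sits a methylene carbon that leads on to N4. N4 bears one hydrogen and is joined to C6, which carries the hydroxyl group. C6 is drawn with a double bond to C1, and C1 carries a methyl group and closes the ring back to C3. The products are `[H]/N=[C:3]1\C[NH:4]1`, a three-membered ring that keeps the imine, and `C[C:1]#[C:6]O`, where C1 and C6 are drawn with a triple bond.

Which bonds must change? N4-C3 forms. C3-C1 breaks, and N4-C6 breaks. The reacting atoms N4, C3, C1 and C6 make up a ring of four atoms at the transition state.

What would you say with only these drawings in front of you? The forecaster judged both products to be poor in energy next to a conjugated reactant ring. It reasoned that the transition state should therefore come late, with a geometry close to the products. On the sequence, the forecaster argued that the lone pair on N4 and the hydroxyl group on C6 would push electron density toward C1. It expected N4-C6 to loosen before N4 could come near enough to C3 to bond. The forecaster pictured a path in two stages through one transition state, where the ring should open and the small ring should close afterwards. It expected a barrier that would put the fragmentation beyond thermal reach.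

Now walk the path from the reactant end. Two conventions come with us: the level is B3LYP-D3(BJ)/def2-SVP in the gas phase and the energies are given in electronic energy, unless something else is named; a barrier is counted from the minimum at the reactant end of the path. Also, bond orders are Wiberg bond orders in the IAO basis.

Where do the three bonds stand at a point near the start of the stretch? Watch the distance from N4 to C3 across the ring, and the two ring bonds that have to go: 25% into the stretch of the path in which the bonds change, the electronic energy at B3LYP-D3(BJ)/def2-SVP in the gas phase stands at 36.4 kcal/mol above the minimum at the reactant end of the path; N4-C3 is 2.17 Å long (bond order 0.06), C3-C1 is 1.51 Å long (0.96), N4-C6 is 1.46 Å long (0.99).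

Next, look at the top of the profile. Where is it? The calculation says that the transition state comes at 73% of the stretch of the path in which the bonds change. Keep your eye on the same three bonds just beyond it: 75% into the stretch of the path in which the bonds change, the electronic energy at B3LYP-D3(BJ)/def2-SVP in the gas phase stands at 129.0 kcal/mol above the minimum at the reactant end of the path; N4-C3 is 1.48 Å long (bond order 0.86), C3-C1 is 1.67 Å long (0.67), N4-C6 is 2.16 Å long (0.23).

How high is the climb? The calculation gives a barrier in electronic energy above the minimum at the reactant end of the path at B3LYP-D3(BJ)/def2-SVP in the gas phase that comes to 129.2 kcal/mol. On the same geometries, a second level gives a barrier in electronic energy above the minimum at the reactant end of the path at ωB97M-V/def2-TZVP//B3LYP-D3(BJ)/def2-SVP in the gas phase that comes to 130.6 kcal/mol. On the height: the blind forecast of 72.0 kcal/mol for the barrier in electronic energy above the minimum at the reactant end of the path at B3LYP-D3(BJ)/def2-SVP in the gas phase came out 57.2 kcal/mol too low.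

On the position of the transition state: the blind forecast that the transition state would be late holds: judged by how far the bond changes have come, the transition state is late.

Do the bonds change one by one? For the carbon-carbon bond and the new bond to nitrogen, along the path C3-C1 lags behind N4-C3. Along the path N4-C6 changes before C3-C1. On the two bonds at nitrogen: the blind forecast that N4-C6 would change before N4-C3 along the path stays open: the calculation does not settle it.

And on the shape of the path: the forecast that the path would run in two stages does not hold: the path runs in one stage.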